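The open chain `O=[N+]([O-])c1ccc(/[CH:6]=[CH:9]/[CH:2]=[CH:4]\[CH:5]=[CH2:3])cc1` carries its para-nitrophenyl ring on C6, at one end of a run of six carbons: C6, C9, C2, C4, C5, C3. The other end, C3, is a plain methylene carbon. The middle double bond, C4-C2, is drawn cis, and the one next to the ring, C9-C6, is drawn trans.

What has to change to reach `O=[N+]([O-])c1ccc([C@@H:6]2[CH2:3][CH:5]=[CH:4][CH:2]=[CH:9]2)cc1`? The two ends join. C3-C6 forms, and a six-membered ring closes. C3-C5, C4-C2 and C9-C6 each drop to a single bond. C5-C4 and C2-C9 each rise to a double bond. C6 ends up with four single bonds and becomes a stereocentre that still bears the aryl ring.

How high should the climb be? The forecaster reasoned that the cis middle bond already lets the ends approach once the two single bonds of the chain have turned. It thought the nitro-bearing ring would have only a mild influence on the saddle point. It expected the conjugation between the aryl ring and the chain to be partly given up on the way, so the barrier should lie somewhat above what is usual for such closures.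

What should the closure release? The forecaster argued that one new single bond replaces one double-bond component, which should make the step exothermic. It expected part of that gain to be offset by the lost conjugation to the aryl ring and by counting from the most stable extended form of the chain.

A convention comes ahead of the energies: barriers are counted from the reactant at its lowest located minimum; unless something else is named they are given in electronic energy, in the gas phase, at ωB97M-V/def2-TZVP//B3LYP-D3(BJ)/def2-SVP. For the ring closure the computed result is a 29.2 kcal/mol barrier in electronic energy above the reactant at its lowest located minimum at ωB97M-V/def2-TZVP//B3LYP-D3(BJ)/def2-SVP in the gas phase. Against that number, the blind forecast of 30.0 kcal/mol for the barrier in electronic energy above the reactant at its lowest located minimum at ωB97M-V/def2-TZVP//B3LYP-D3(BJ)/def2-SVP in the gas phase lies 0.8 kcal/mol over the calculated value and counts as a hit.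

What lies on the far side of the saddle point? The cyclic diene is reached with a reaction energy of -16.1 kcal/mol in electronic energy between the separate, relaxed molecules of the two sides at ωB97M-V/def2-TZVP//B3LYP-D3(BJ)/def2-SVP in the gas phase. The blind forecast of -11.0 kcal/mol for the reaction energy in electronic energy between the separate, relaxed molecules of the two sides at ωB97M-V/def2-TZVP//B3LYP-D3(BJ)/def2-SVP in the gas phase lies 5.1 kcal/mol over the calculated value.

What do other levels make of the same saddle point? Keeping the structures of the saddle point and of the minima on both sides as B3LYP-D3(BJ)/def2-SVP gave them, the barrier in electronic energy above the reactant at its lowest located minimum in the gas phase is 28.1 kcal/mol at B3LYP-D3(BJ)/def2-SVP, 28.6 kcal/mol at B3LYP-D3(BJ)/def2-TZVP, 29.9 kcal/mol at M06-2X/def2-TZVP, 28.7 kcal/mol at ωB97X-D/def2-SVP and 29.2 kcal/mol at ωB97M-V/def2-TZVP. Taking the basis set alone, in electronic energy in the gas phase, the change from B3LYP-D3(BJ)/def2-SVP to B3LYP-D3(BJ)/def2-TZVP//B3LYP-D3(BJ)/def2-SVP moves the barrier, counted from the reactant at its lowest located minimum, by 0.6 kcal/mol, which counts as about the same. With another functional, in electronic energy in the gas phase, the change from B3LYP-D3(BJ)/def2-SVP to M06-2X/def2-TZVP//B3LYP-D3(BJ)/def2-SVP raises the barrier, counted from the reactant at its lowest located minimum, by 1.8 kcal/mol. For the third alternative, in electronic energy in the gas phase, the change from B3LYP-D3(BJ)/def2-SVP to ωB97X-D/def2-SVP//B3LYP-D3(BJ)/def2-SVP moves the barrier, counted from the reactant at its lowest located minimum, by 0.6 kcal/mol, which counts as about the same.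

What does a surrounding medium do? Going from the gas phase to a conductor-like polarizable continuum model of toluene at B3LYP-D3(BJ)/def2-SVP, in electronic energy, moves the barrier, counted from the reactant at its lowest located minimum, by 0.4 kcal/mol, which counts as about the same. As for the second medium, going from the gas phase to a conductor-like polarizable continuum model of acetonitrile at B3LYP-D3(BJ)/def2-SVP, in electronic energy, moves the barrier, counted from the reactant at its lowest located minimum, by 0.7 kcal/mol, which counts as about the same.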